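`COc1ns[c:6]([NH:3][C:7](=[O:2])[C:5](c2cn(C(C)C)c3ccccc23)=[O:4])n1`

An indole and a thiadiazole are the rings of this molecule, and a chain of C5, C7 and N3 joins them. The indole carries an isopropyl group on its ring nitrogen and binds the keto carbon C5 through a carbon of its nitrogen-bearing ring. C5 carries O4 and binds the amide carbon C7, which carries O2. N3 carries H3 and binds C6 of the thiadiazole, a ring of sulfur, nitrogen and carbon atoms with a methoxy group on its far side. The structure is drawn here: `COc1ns[c:6]([NH:3][C:7](=[O:2])[C:5](c2cn(C(C)C)c3ccccc23)=[O:4])n1`. The moving part is C7-N3, between the amide carbon and the nitrogen that carries H3. The step is a rotation about the carbon-nitrogen bond of an N-aryl amide. H3 and C6 trade places: H3 is on the side of O2 at the start, C6 at the end. The neural network potential OrbMol v2 gave energies and geometries alike.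

A forecaster read the start as an unusual amide arrangement, with H3 on the O2 side and the heteroaryl ring at C6 facing the keto carbon C5. The end, with C6 syn to O2, looked like the ordinary arrangement, and the step was expected to run clearly downhill. The forecaster reasoned that the end relieved crowding and dipole repulsion between the ring and the ketocarbonyl, let ring sulfur or ring nitrogen rest near O2 in a favourable contact (true of the sulfur, but a mistake in the case of the nitrogen, whose lone pair would repel the oxygen), and placed H3 toward O4 for a weak hydrogen bond. The barrier was traced to the loss of donation from the nitrogen lone pair into C7. The electron-poor thiadiazole, competing for that lone pair, was thought to keep some donation alive at the saddle point and lower the barrier, while the adjacent ketone made C7 more electrophilic and raised it somewhat. The climb was estimated from the end side first and then carried over to the higher start. At the saddle point the lone pair was pictured out of line with C7 and the nitrogen slightly pyramidalized, with C7-N3 lengthening in consequence.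

Read electronic energy, gas phase, counted from the starting minimum. The path passes through a saddle point 10.3 kcal/mol above the start. Only one starting conformer was followed. For the barrier the guess was 11.5 kcal/mol, 1.2 kcal/mol too high. The second minimum sits 3.0 kcal/mol below the first. The same saddle point gives a barrier of 13.3 kcal/mol for the way back. For end minus start the guess was -7.0 kcal/mol, 4.0 kcal/mol too low. The potential was trained to reproduce ωB97M-V/def2-TZVPD results.

Attention turns from energies to geometry, beginning at the bond that turns. C7-N3 reads 1.45 Å at the saddle point, against 1.39 Å at the start and 1.37 Å at the end. On the axis at the saddle point the forecaster said 1.43 Å, which is 0.02 Å too short. The atoms on N3 trace the path of the turn. The dihedral angle O2-C7-N3-H3 reads 123° at the saddle point, against about 10° at the start and about 180° at the end. At the saddle point the dihedral angle O2-C7-N3-C6 comes to -109°; it is about -160° at the start and about 0° at the end. At the saddle point both groups on N3 lean away from O2, one on each face of the carbonyl plane. The sum of the three bond angles at N3 reads about 335° at the saddle point, against 359° at the start and 360° at the end. The bond can also turn with the nitrogen pyramid inverted; that saddle point was not computed. The oxygen O4 belongs to the keto group at C5, and H3 is the atom on N3. The contact H3···O4 moves from 3.9 Å through 2.5 Å at the saddle point to 2.0 Å. The bond C7-C5 joins the amide carbonyl to the keto carbon. A turn about C7-C5 comes with the motion. At the start the departure from flat about C7-C5 is about 60°, at the saddle point about 35°, at the end about 5°. C7-C5 moves from 1.54 Å through 1.54 Å at the saddle point to 1.55 Å. C7-O2 moves from 1.21 Å through 1.19 Å at the saddle point to 1.20 Å.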